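Notes to self on what "the barrier" means for one saddle point. Start from the drawing of `Brc1ccc([C@H:7]2[CH:5]=[CH:8][CH2:1][N:4]=[N:9]2)cc1`. It is a six-membered ring. C7 carries the bromophenyl group and one hydrogen, and it sits between N9 and C5. C1 is a plain methylene end between C8 and N4. The two nitrogens are joined by a double bond, and so are C5 and C8. To reach `Brc1ccc(/[CH:7]=[CH:5]\[CH:8]=[CH2:1])cc1` and `[N:4]#[N:9]`, C7-N9 breaks and C1-N4 breaks. C7-C5 rises to a double bond, C8-C1 rises to a double bond, C5-C8 drops to a single bond, and the nitrogen pair leaves triply bonded.

From the structures alone, the forecaster reasoned that the energy release would come from bond bookkeeping. It reasoned that two weak carbon-nitrogen bonds would be traded for a very stable small molecule plus a diene conjugated with the aryl ring. For the climb, the forecaster argued that the departing dinitrogen should keep the cost below that of an all-carbon ring opening of the same type, and it expected the aryl group on C7 to help the cleavage there.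

Convention before any energy: what follows is electronic energy at ωB97M-V/def2-TZVP on geometries from B3LYP-D3(BJ)/def2-SVP in the gas phase wherever nothing else is named, with each barrier counted from the reactant at its lowest located minimum. For this ring opening the calculation finds a barrier of 13.0 kcal/mol in electronic energy above the reactant at its lowest located minimum at ωB97M-V/def2-TZVP//B3LYP-D3(BJ)/def2-SVP in the gas phase. The blind forecast of 28.0 kcal/mol for the barrier in electronic energy above the reactant at its lowest located minimum at ωB97M-V/def2-TZVP//B3LYP-D3(BJ)/def2-SVP in the gas phase was 15.0 kcal/mol too high. On the energy of the whole step, the blind forecast of -45.0 kcal/mol for the reaction energy in electronic energy between the separate, relaxed molecules of the two sides at ωB97M-V/def2-TZVP//B3LYP-D3(BJ)/def2-SVP in the gas phase was 6.3 kcal/mol too low.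

Now the same saddle point in other kinds of energy. With vibrations included at their ground level, going from electronic energy to electronic energy with zero-point energy at B3LYP-D3(BJ)/def2-SVP in the gas phase lowers the barrier, counted from the reactant at its lowest located minimum, by 1.7 kcal/mol. The thermal step gives a barrier of 11.4 kcal/mol in enthalpy above the reactant at its lowest located minimum at ωB97M-V/def2-TZVP//B3LYP-D3(BJ)/def2-SVP in the gas phase. Next comes a barrier of 11.4 kcal/mol in free energy (harmonic, 1 atm) above the reactant at its lowest located minimum at ωB97M-V/def2-TZVP//B3LYP-D3(BJ)/def2-SVP in the gas phase. Handling the soft vibrations differently leads to a barrier of 11.3 kcal/mol in free energy (low modes after Grimme, 1 atm) above the reactant at its lowest located minimum at ωB97M-V/def2-TZVP//B3LYP-D3(BJ)/def2-SVP in the gas phase. The standard state of a free energy for dissolved species is a fixed reference concentration of one mole per litre, whereas the gas convention fixes a reference pressure. Moving to that concentration reference leaves a barrier of 11.3 kcal/mol in free energy (low modes after Grimme, 1 M) above the reactant at its lowest located minimum at ωB97M-V/def2-TZVP//B3LYP-D3(BJ)/def2-SVP in the gas phase.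

Then the starting point of the count. Following the path back from the saddle point to where it ends on the reactant side yields a barrier of 13.0 kcal/mol in electronic energy above the minimum at the reactant end of the path at ωB97M-V/def2-TZVP//B3LYP-D3(BJ)/def2-SVP in the gas phase.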